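Look with me at what sits on and next to the reacting atoms in this step: `CO[CH2:4][C@H:1](C)[O:8][C:3](SC)=[S:9]>>CO/[CH:4]=[CH:1]/C.CS[C:3](=[O:8])[SH:9]`. The step drawn here, read from left to right, is a Chugaev elimination.

What do you have on the left? One molecule, `CO[CH2:4][C@H:1](C)[O:8][C:3](=[S:9])SC`, built on a three-carbon chain. C1, in the middle of that chain, is a stereocentre: it bears a hydrogen, a methyl group, the oxygen O8 and the neighbouring carbon C4. And what sits on C4? It is a methylene carbon that bears the methoxy group and two hydrogens, one of which we will call H4. Now walk on from O8. This oxygen is joined to C3, and C3 bears a double bond to the sulfur S9 and a single bond to the methylsulfanyl group. Read along the chain and you get H4, C4, C1, O8, C3, S9, with the hydrogen at one end and the thiocarbonyl sulfur at the other.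

Which bonds have to change to reach the right-hand side? The H4-C4 bond breaks, and the new H4-S9 bond forms. C1-O8 breaks as well, and the one molecule becomes two. C4-C1 rises to a double bond. O8-C3 rises to a double bond, and C3-S9 drops to a single bond.

What stands on the right, then? One product is `C/[CH:1]=[CH:4]/OC`, an enol ether drawn trans, with the methoxy group on C4 and the methyl group on C1, and C1 is a stereocentre no longer. The other is `CS[C:3](=[O:8])[SH:9]`, in which C3 bears the carbonyl oxygen O8, the methylsulfanyl group and S9, and S9 now bears the former H4. At the saddle point the reacting atoms H4, S9, C3, O8, C1 and C4 form a ring of six atoms.

Counted from the reactant at its lowest located minimum; in this class one molecule passes through the saddle point; all at B3LYP-D3(BJ)/def2-SVP, geometries and harmonic frequencies too, as an ideal gas at 298.15 K and 1 atm. A Gibbs free energy of activation adds to the electronic barrier the changes in zero-point energy, thermal enthalpy and, times minus the temperature, entropy. A correction of -4.9 kcal/mol leads from 35.4 kcal/mol in electronic energy to 30.5 kcal/mol in free energy. By itself the entropy term is -0.5 kcal/mol: on one molecule's way to the saddle point, translation and nearly all rotation stay as they were. In the 109 reactions counted for this class the median correction is -4.8 kcal/mol, four in five from -5.9 kcal/mol to -3.2 kcal/mol; here it lies inside that range. Among these reactions a correction of -4.8 kcal/mol brought the electronic barrier to the one in free energy, within a margin of 1.6 kcal/mol, in at least four cases in five. For this reaction the median correction gives 30.6 kcal/mol, the computed barrier 30.5 kcal/mol: a gap of 0.1 kcal/mol, inside the margin.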